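An amino group on a pyrimidine ring opens `c1(N)nccc(-c2[n:6]([c:2]([c:1](c2)[C:9](=O)N)-[c:4]2[cH:3]c(cc[c:7]2[CH3:8])Cl)[CH3:5])n1` (molecule A); the pyrimidine carries a pyrrole ring, and along that pyrrole the path reaches C2, which is bonded to C4 of a benzene ring with a chlorine atom para to C7. A propyl chain opens `C(CC)c1[n:10][c:13]([c:14](C=O)n1Cc1ccc(-c2ccccc2-c2nn[nH]n2)cc1)-[n:12]1[c:16](cc[c:11]1C)[CH3:15]` (molecule B); it sits on an imidazole ring whose neighbouring ring nitrogen holds a benzyl group, extended by a further benzene ring and a tetrazole, and along the imidazole the path reaches C13, which is bonded to N12 of a pyrrole ring. The step, each time, is the passage of two linked aromatic rings through one plane. A pyrrole ring stands on one side of the axis in each drawing. The partner differs: in molecule A the axis C2-C4 joins a pyrrole carbon to a benzene carbon, whereas in molecule B the axis N12-C13 joins the pyrrole nitrogen to an imidazole carbon. The origin of geometries and energies is the neural network potential OrbMol v2. Of the four atoms beside the axis of molecule A, C7 bears a methyl group, C3 bears a hydrogen, C1 bears an acyl carbon and N6 bears a methyl group. Of the four atoms beside the axis of molecule B, C14 bears an acyl carbon, N10 is bare, C16 bears a methyl group and C11 bears a methyl group. Set side by side, the two lists share the acyl carbon and the methyl groups, although the acyl carbon belongs to an amide in molecule A and to an aldehyde in molecule B. These molecules differ in more than the groups beside the axis. Far from the axis, molecule A holds the aminopyrimidine and the chlorine atom, and molecule B the propyl chain and the tetrazole arm. Going through the plane brings C7 of molecule A past N6 and C3 past C1. The twist of one ring against the other of molecule A goes from about 80° in the starting form to 15° at the top of the barrier and to about 90° in the final form. C1-C9 of molecule A turns as well on the way. That bond ties the amide group to the pyrrole ring. Where C7 of molecule A passes N6, H8···H5 closes to 1.97 Å at the top of the barrier. Barriers start from the starting form, as gas-phase electronic energy. The rotation in this drawing crosses a 27.4 kcal/mol barrier for molecule A. A single starting conformer stands behind each barrier. The second minimum of molecule A sits 1.0 kcal/mol above the first. The potential mimics ωB97M-V in def2-TZVPD. The account now turns to the imidazole and its pyrrole partner, with the aldehyde group on the imidazole side of the axis. Going through the plane brings C16 of molecule B past N10 and C11 past C14. At the top of the barrier the twist of one ring against the other of molecule B comes to 4°; it is about 70° in the starting form and about 70° in the final form. On the edge where C16 of molecule B faces N10, the closest contact at the top of the barrier is H15···N10 at 2.50 Å. Rotation about N12-C13 then meets a barrier of 16.2 kcal/mol for molecule B. End minus start of molecule B comes to 0.1 kcal/mol, and the two count as level. A single transition state was located for each molecule, and others may exist. The two paths can now be set side by side, an axis from carbon to carbon in the first drawing against an axis from nitrogen to carbon in the second. Molecule B passes over a barrier 11.2 kcal/mol lower than that of molecule A.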